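Start with the groups on the reacting atoms in `CC[N+:2](N)([O-:5])[CH3:1]>>CC[N:2](N)[O:5][CH3:1]`: as drawn, N2 carries four substituents, an ethyl group, an amino group, the methyl carbon C1 and the oxygen O5. In this step a carbon-oxygen bond forms and a carbon-nitrogen bond breaks; the steps of its class, steps that start from one molecule, taken from a public data set and computed anew, all share this pattern of bonds between the same elements. Membership goes by the changing bonds and by which of them share an atom, not by what else the molecule bears; the largest member has 10 non-hydrogen atoms.

Back to the drawing. The reactant is one overall neutral molecule with two formal charges: plus on the four-coordinate N2, minus on O5. O5 is terminal, bonded to N2 alone. N2 is joined directly to a second nitrogen, the one of the amino group, which carries two hydrogens and has no label. The ethyl group is attached to N2 through its methylene carbon. C1 is a methyl carbon with three hydrogens, and C1-N2 is its one bond to a non-hydrogen atom. C1 and O5 are both neighbours of N2 and share no bond in the reactant. Two bonds change: C1-N2 breaks and C1-O5 forms. In the product `CC[N:2](N)[O:5][CH3:1]`, the new bond C1-O5 makes O5 a two-coordinate oxygen between N2 and C1, N2 now bears three substituents, and neither atom has a formal charge.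

B3LYP-D3(BJ)/def2-SVP for energies, geometries and harmonic frequencies alike, an ideal gas at 298.15 K and 1 atm; in this class one molecule passes through the saddle point, and barriers count from the minimum at the reactant end of the path. Three terms lead from the electronic barrier to the free energy of activation: zero-point energy, thermal enthalpy, and minus the temperature times the entropy, each as a change. In electronic energy the barrier is 61.4 kcal/mol, in free energy 58.8 kcal/mol: this step's correction comes to -2.6 kcal/mol. -0.5 kcal/mol is the entropy term by itself: translation and nearly all rotation of the single molecule carry through to the saddle point unchanged. 137 steps of the class are counted: their median correction is -2.3 kcal/mol, and four of five run from -3.4 kcal/mol to -0.6 kcal/mol; this step's correction lies inside that range. With only the electronic barrier of a further step in hand: take off 2.3 kcal/mol, keep 1.7 kcal/mol as margin; at least four of five counted steps lay inside. What the median correction gives here, 59.1 kcal/mol, misses the computed 58.8 kcal/mol by 0.3 kcal/mol: inside the margin.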